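`C/[N:6]=[N+:5](\C)[N-:1]c1c(F)c(F)c(F)c(F)c1F.Cl[C:3]#[CH:7]>>C[N:6]1[N:5](C)[N:1](c2c(F)c(F)c(F)c(F)c2F)[CH:7]=[C:3]1Cl`

`C/[N:6]=[N+:5](\C)[N-:1]C(=O)C(F)(F)F.Cl[C:3]#[CH:7]>>C[N:6]1[N:5](C)[N:1](C(=O)C(F)(F)F)[CH:7]=[C:3]1Cl`

Each of the two reactions drawn here, read from left to right, is a 1,3-dipolar cycloaddition of an azimine to an alkyne.

The two structures differ at a single position, the group on N1. In the pentafluorophenyl member, that group is a benzene ring bound to N1 through one ring carbon, with fluorine on each of the other five. In the trifluoroacetyl member, it is a carbonyl group bound to N1 through its carbon, with a trifluoromethyl group as the other substituent on that carbon. The rest of the drawing is common to both. The azimine is an open chain of three nitrogen atoms, N6, N5 and N1. N6 carries a methyl group and is doubly bonded to N5; N5 carries another methyl group and the formal positive charge; N1 is singly bonded to N5 and carries the formal negative charge. The alkyne is chloroacetylene: C3 bears chlorine, C7 bears hydrogen, and a triple bond joins them. Two bonds form, N6-C3 and N1-C7, and none of the drawn bonds breaks. N6-N5 drops to a single bond, and C3-C7 drops to a double bond. The varied group stands on N1, a reacting atom and one end of the new bond N1-C7. Each product is a neutral five-membered ring of N6, N5, N1, C7 and C3, with chlorine on C3, hydrogen on C7, methyl groups on N6 and N5, and the varied group on N1.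

Which barrier is the lower is said only for gaps over 1.0 kcal/mol; the kind of energy and the medium stay the same throughout: electronic energy, in the gas phase; one set of geometries, from B3LYP-D3(BJ)/def2-SVP, serves both levels; a barrier means, for both members, the height above the separated molecules.

At B3LYP-D3(BJ)/def2-SVP the barrier is 9.4 kcal/mol for the pentafluorophenyl member and 6.3 kcal/mol for the trifluoroacetyl member; between the two lies a gap of 3.1 kcal/mol, the trifluoroacetyl member being the lower.

The barriers at B3LYP-D3(BJ)/def2-TZVP are 15.3 kcal/mol for the pentafluorophenyl member and 11.9 kcal/mol for the trifluoroacetyl member; between the two lies a gap of 3.4 kcal/mol, the trifluoroacetyl member being the lower.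

From B3LYP-D3(BJ)/def2-SVP to B3LYP-D3(BJ)/def2-TZVP the pentafluorophenyl member's barrier moves by +5.9 kcal/mol and the trifluoroacetyl member's by +5.6 kcal/mol; the gap, the trifluoroacetyl member's barrier less the pentafluorophenyl member's, goes from -3.1 kcal/mol to -3.4 kcal/mol: a move of 0.3 kcal/mol.

Across 532 counted pairs of 359 reactions in this class, the median size of a barrier's move is 5.1 kcal/mol, that of a gap's move 0.6 kcal/mol; 1.4 kcal/mol or less holds for eight of ten gaps; the order that is called at B3LYP-D3(BJ)/def2-SVP, in 355 pairs, stands at B3LYP-D3(BJ)/def2-TZVP in 311, is turned round in none and is too close to call in 44; this pair is among those counted.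

With a further pair of the class in view, the estimate of the gap at B3LYP-D3(BJ)/def2-TZVP is the gap at B3LYP-D3(BJ)/def2-SVP, to within 1.4 kcal/mol in eight cases of ten; the barriers themselves move at least twice as far: 5.1 kcal/mol in the median against 0.6 kcal/mol; these numbers are on the change of level alone, not on how true either level is.

This pair's gap moves by 0.3 kcal/mol, within the 1.4 kcal/mol that eight of ten keep; the trifluoroacetyl member has the lower barrier at B3LYP-D3(BJ)/def2-SVP and at B3LYP-D3(BJ)/def2-TZVP alike: the order holds.

How often such an estimate holds was counted on some computed cases of the class; for further cases it may hold less often.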